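`c1ccc(CC[C@@:6]2([Cl:8])[N:4]=[N:9]2)cc1`

C6-N4 and C6-N9 are the two bonds that have to be broken in `c1ccc(CC[C@@:6]2([Cl:8])[N:4]=[N:9]2)cc1>>c1ccc(CC[C:6][Cl:8])cc1.[N:4]#[N:9]`, and no bond has to be made between atoms that were apart. As drawn, from left to right, this step is a loss of dinitrogen from a diazirine to a carbene.

The reactant `[Cl:8][C:6]1(CCc2ccccc2)[N:4]=[N:9]1` contains a three-membered ring of one carbon and two nitrogens. Its carbon is C6, and its nitrogens are N4 and N9. N4 and N9 are joined to each other by a double bond, and each is joined to C6 by a single bond, with no hydrogen and no other group on either nitrogen. C6 carries four single bonds: to N4, to N9, to the chlorine Cl8 and to the unlabelled methylene carbon of a side chain. That chain runs through a second methylene group to a phenyl ring, and no bond of the chain or of the phenyl ring stands among those that change. No atom of the reactant is drawn with a formal charge, and nothing else is drawn on the left of the arrow.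

C6-N4 breaks and C6-N9 breaks, which opens the ring and parts both nitrogens from the carbon skeleton. N4-N9 rises to a triple bond. N4 and N9 now make up the separate molecule `N#N`. The other product is `[Cl:8][C:6]CCc1ccccc1`, in which C6 bears two groups, Cl8 and the methylene carbon of the chain, and has no bond to nitrogen. Cl8 is drawn on C6 by a single bond on both sides of the arrow. The drawn structures give no sequence for the two bonds that break.

Counted from the reactant at its lowest located minimum; in this class one molecule passes through the saddle point; all at B3LYP-D3(BJ)/def2-SVP in the gas phase, the geometries and harmonic frequencies too. Vibrations keep half a quantum each even at absolute zero: the zero-point energy; its change on the way to the saddle point goes into the barrier. 35.6 kcal/mol in electronic energy, 33.3 kcal/mol with zero-point energy: a correction of -2.3 kcal/mol. 53 reactions of the class are counted: their median correction is -2.0 kcal/mol, and four of five run from -2.4 kcal/mol to -1.7 kcal/mol. A margin of 0.4 kcal/mol around the electronic barrier less 2.0 kcal/mol took in at least four in five of these reactions: keep it for a further reaction. For this reaction the median correction gives 33.6 kcal/mol, the computed barrier 33.3 kcal/mol: a gap of 0.3 kcal/mol, inside the margin.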